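Student: If someone sees only the drawn structures of this reaction, how close can they come to its barrier and to the shape of its transition state?

Let us begin with what the forecaster could see. It had the two reactants, `[C-:4]#[O+:9]` and `[CH3:7][N:2]=[C:8]=O`, the product `[CH3:7][C:8](=O)[N:2]=[C:4]=[O:9]`, and the list of bonds that change. It had no energy, no length and no bond order from the calculation. To fix the names, partner A is `[C-:4]#[O+:9]`, which bears C4 and O9, and partner B is `[CH3:7][N:2]=[C:8]=O`, which bears N2, C7 and C8. From the drawings anyone can read the bookkeeping. N2-C4 forms, so the nitrogen picks up the carbon of the small molecule. C7-C8 forms and C7-N2 breaks, so the methyl group moves from the nitrogen to the neighbouring carbon. In the product C8 is an acyl carbon that bears the methyl group and its original oxygen, and N2 bears C4 and O9 as a new cumulated unit.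

Now the reasoning from those drawings. The forecaster reasoned that the nitrogen would be a weak nucleophile and that the incoming carbon would be a poor electrophile toward it. It expected the methyl shift to be costly as well, since a methyl group has neither a lone pair nor a pi system and should therefore bridge poorly. The forecaster thought the only help would come from the electrophilic C8 receiving the migrating group and from the incoming carbon easing charge on N2. From all this it expected a barrier beyond what a thermal process would tolerate. On the geometry, the forecaster argued that the small molecule should be well bound to nitrogen before the methyl group could let go. It therefore expected a fairly short N2-C4 contact alongside a considerably stretched C7-N2 bond. The forecaster judged bond making and bond breaking to be roughly balanced, and it expected a transition state near the middle of the path.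

We can now go through the calculation item by item, geometry to begin with. The optimised saddle point has a single imaginary frequency of 717i cm-1. Along the nitrogen's new contact it shows an N2-C4 distance of 1.88 Å at the transition state, and the forecast of 1.72 Å for N2-C4 was 0.16 Å too short. For the bond that the methyl group leaves, the starting value is a C7-N2 distance of 1.43 Å at the reactant end of the path, and the saddle point has a C7-N2 distance of 2.02 Å at the transition state. The forecast of 1.98 Å for C7-N2 was 0.04 Å too short, which counts as a hit.

Next comes the energy, which needs a convention: what follows is electronic energy at M06-2X/def2-TZVP on geometries from B3LYP-D3(BJ)/def2-SVP in the gas phase wherever nothing else is named, with each barrier counted from the separated molecules. On the geometry level itself the climb comes out as a 65.0 kcal/mol barrier in electronic energy above the separated molecules at B3LYP-D3(BJ)/def2-SVP in the gas phase. A look at where that cost sits is possible here: the 0.0 kcal/mol of electronic energy to distort partner A, the 66.2 kcal/mol of electronic energy to distort partner B and the electronic interaction energy of -1.2 kcal/mol between them add up to the barrier of 65.0 kcal/mol in electronic energy above the separated molecules at B3LYP-D3(BJ)/def2-SVP in the gas phase. The refined energy gives a 68.1 kcal/mol barrier in electronic energy above the separated molecules at M06-2X/def2-TZVP//B3LYP-D3(BJ)/def2-SVP in the gas phase. On that height, the blind forecast of 60.0 kcal/mol for the barrier in electronic energy above the separated molecules at M06-2X/def2-TZVP//B3LYP-D3(BJ)/def2-SVP in the gas phase was 8.1 kcal/mol too low.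

What remains is how far each bond has come at the saddle point, and for that one definition is needed: charges are IAO charges and bond orders are Wiberg bond orders in the IAO basis, at B3LYP-D3(BJ)/def2-SVP. For the nitrogen's new bond, N2-C4 has covered 27% of the way to its product bond order at the transition state. For the methyl group's new bond, C7-C8 has covered 53% of the way to its product bond order, and for its old one, C7-N2 has covered 68% of the way to its product bond order. The guess that the small molecule would be well bound to nitrogen before the methyl group let go does not hold. Bond breaking runs ahead of bond making, where the forecaster had expected a rough balance. On average the three forming and breaking bonds stand at 49% of their change in bond order. As to the place of the saddle point on the path, the blind forecast that the transition state would be central holds: the saddle point is central.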